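The azide `COC(=O)[N:5]=[N+:7]=[N-:8]` has three nitrogens in a row: N5 bears the ester group, N7 stands in the middle, and N8 is the terminal nitrogen with no group on it. The alkyne `FC[C:3]#[CH:4]` has two carbons joined by a triple bond: C3 bears the fluoromethyl group and C4 bears only a hydrogen. Each molecule thus has two unlike ends.

How can those ends meet? Two orientations are open, and both products hold a five-membered ring. In the substituted carbon at terminal nitrogen path, `COC(=O)[N:5]=[N+:7]=[N-:8].FC[C:3]#[CH:4]>>COC(=O)[n:5]1[n:7][n:8][c:3](CF)[cH:4]1`, N5-C4 forms and N8-C3 forms. Its product is `COC(=O)[n:5]1[cH:4][c:3](CF)[n:8][n:7]1`, where C4 stands in the ring between N5 with the ester group and C3 with the fluoromethyl group. In the substituted carbon at substituted nitrogen path, `COC(=O)[N:5]=[N+:7]=[N-:8].FC[C:3]#[CH:4]>>COC(=O)[n:5]1[n:7][n:8][cH:4][c:3]1CF`, N5-C3 forms and N8-C4 forms. Its product is `COC(=O)[n:5]1[n:7][n:8][cH:4][c:3]1CF`, where the two groups sit on the neighbouring ring atoms N5 and C3.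

What might one expect from the structures alone? The forecaster reasoned that the ester group would lower the empty orbital of the azide. It expected the filled orbital of the alkyne to donate into that empty orbital. The forecaster reasoned that the empty orbital would have its largest coefficient on N8. It expected the filled orbital to have its larger coefficient on C4. The forecaster reasoned that N8 should pair with C4 and N5 with C3. The forecaster judged that repulsion between the ester and fluoromethyl groups would be minor. The forecaster expected that the substituted carbon at substituted nitrogen path would have the lower barrier.

Unless something else is named, an energy here is an electronic energy at ωB97M-V/def2-TZVP on geometries from B3LYP-D3(BJ)/def2-SVP in the gas phase and a barrier is counted from the separated molecules. The blind forecast that the substituted carbon at substituted nitrogen path would have the lower barrier does not hold: the barrier in electronic energy above the separated molecules at ωB97M-V/def2-TZVP//B3LYP-D3(BJ)/def2-SVP in the gas phase on the substituted carbon at substituted nitrogen path, 18.8 kcal/mol, and that on the substituted carbon at terminal nitrogen path, 19.0 kcal/mol, are about the same.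

How wide is the gap between the two barriers? The barrier in electronic energy above the separated molecules at ωB97M-V/def2-TZVP//B3LYP-D3(BJ)/def2-SVP in the gas phase of the substituted carbon at terminal nitrogen path and that of the substituted carbon at substituted nitrogen path lie 0.2 kcal/mol apart, which counts as about the same. The substituted carbon at substituted nitrogen path and the substituted carbon at terminal nitrogen path lie too close to name a winner.

The two products come next. The reaction energy in electronic energy between the separate, relaxed molecules of the two sides at ωB97M-V/def2-TZVP//B3LYP-D3(BJ)/def2-SVP in the gas phase on the substituted carbon at substituted nitrogen path, -68.2 kcal/mol, and that on the substituted carbon at terminal nitrogen path, -68.8 kcal/mol, are about the same.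

What do the two transition states look like? Charges are IAO charges and bond orders are Wiberg bond orders in the IAO basis, at B3LYP-D3(BJ)/def2-SVP. The transition state is early in both paths, and the two paths are about the same in the mean share of their change in bond order that the two forming bonds have made and the charge on N5, all at the transition state.

Do the two forming bonds of each path keep pace? N5-C4 and N8-C3 are about equally far along at the transition state of the substituted carbon at terminal nitrogen path. Across the two paths, the synchronicity at the transition state of the substituted carbon at substituted nitrogen path, 0.89, is smaller than that at the transition state of the substituted carbon at terminal nitrogen path, 0.99.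

Where do the charges part? The terminal nitrogen is one place to look. The charge on N8 at the transition state of the substituted carbon at terminal nitrogen path, -0.12 e, is more negative than that at the transition state of the substituted carbon at substituted nitrogen path, -0.09 e. On the alkyne carbons, the calculation has -0.15 e on C4 at the transition state of the substituted carbon at terminal nitrogen path and -0.06 e on C3. The other path carries 0.01 e on C3 at the transition state of the substituted carbon at substituted nitrogen path and -0.21 e on C4.

What do the same two paths show with the functional of the geometries? The barrier in electronic energy above the separated molecules at B3LYP-D3(BJ)/def2-SVP in the gas phase on the substituted carbon at substituted nitrogen path, 11.8 kcal/mol, and that on the substituted carbon at terminal nitrogen path, 12.2 kcal/mol, are about the same.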